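How far can the median of a class stand in for one of its members? A sceptic asks what must be known before the question means anything, and begins with the case.

What does the starting molecule look like? It is `C[CH:3]([NH:8][CH2:1]N)[CH:7](O)O`. C3 carries a methyl group, the nitrogen N8 and the carbon C7, and C7 bears two hydroxyl groups. N8 is joined on its other side to C1, which holds an amino group and the hydrogen H1. What comes out? Two molecules: `C[CH-:3]/[NH+:8]=[CH:1]/N` and `O[CH2:7]O`. Reading one drawing against the other gives the bonds. C7-C3 breaks. C1-H1 breaks. C7-H1 forms, so the carbon with the two hydroxyl groups leaves with a hydrogen that used to sit on C1. In the other product C3 is drawn with a negative formal charge, N8 with a positive one, and C1 is drawn doubly bonded to N8.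

What does such a change cost? Before a number can mean anything its convention has to be fixed: energies are given in electronic energy at ωB97M-V/def2-TZVP//B3LYP-D3(BJ)/def2-SVP in the gas phase, unless something else is named, and a barrier is counted from the minimum at the reactant end of the path. For this reaction the calculation finds a barrier of 89.8 kcal/mol in electronic energy above the minimum at the reactant end of the path at ωB97M-V/def2-TZVP//B3LYP-D3(BJ)/def2-SVP in the gas phase. And where does the path end? The two products lie at a reaction energy of 50.2 kcal/mol in electronic energy between the minima at the two ends of the path at ωB97M-V/def2-TZVP//B3LYP-D3(BJ)/def2-SVP in the gas phase.

Now the class. By what is it one class, and over what is it counted?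

The members of the class share this much: C7-H1 forms, C7-C3 and C1-H1 break, and C3-N8 changes its bond order, from one reactant molecule, in the RGD1 data set, computed anew at B3LYP-D3(BJ)/def2-SVP. Nothing else is shared by rule. The numbers of the class are counted over 43 of the reactions of this class from the RGD1 data set that we have computed anew, each with a path of our own that joins its two ends.

What is its middle value? The anchor is a median barrier of the class of 83.9 kcal/mol in electronic energy above the minimum at the reactant end of the path. How wide is the spread below it? At that end stands a 10th-percentile barrier of the class of 74.2 kcal/mol. The reaction energies have a middle value too, a median reaction energy of the class of 50.2 kcal/mol in electronic energy.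

What does the card say for this case when the case itself is taken out? Here the class card's estimate of 83.9 kcal/mol for the barrier in electronic energy above the minimum at the reactant end of the path at ωB97M-V/def2-TZVP//B3LYP-D3(BJ)/def2-SVP in the gas phase, made without this reaction, came out 5.9 kcal/mol too low. And how does such an estimate do across the counted reactions? The count yields a mean absolute error of 5.2 kcal/mol for the card's own estimate of the barrier in electronic energy (the median of the other members), each member left out in turn.

Can the same be asked of the geometry? The class has a median C7-H1 length of 1.47 Å at the transition states of the class and a median C7-C3 length of 2.60 Å, with a 10th-percentile C7-C3 length of 2.18 Å. This reaction's own saddle point shows 1.40 Å for C7-H1 and 2.56 Å for C7-C3 and 1.36 Å for C1-H1 at the transition state. For the forming bond, the class card's estimate of 1.47 Å for C7-H1 at the transition state, made without this reaction, came out 0.07 Å too long. For the carbon-carbon bond, the class card's estimate of 2.61 Å for C7-C3 at the transition state, made without this reaction, came out 0.05 Å too long. For the bond that gives up the hydrogen, the class card's estimate of 1.35 Å for C1-H1 at the transition state, made without this reaction, came out 0.01 Å too short.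

Lengths alone do not say how far a bond has changed; for that, bond orders are Wiberg bond orders in the IAO basis, at B3LYP-D3(BJ)/def2-SVP. By that measure, at the transition state, C7-C3 is further along than C1-H1. As for the place on the path, the saddle point is central.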